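The bonds to be made in `FC(F)(F)[C:9]#[N+:6][O-:2].c1coc([C:8]#[N:1])n1>>FC(F)(F)[c:9]1[n:6][o:2][c:8](-c2ncco2)[n:1]1` are C9-N1 and O2-C8, and no bond is drawn as breaking outright. C9-N6 and N1-C8, both drawn triple on the left, become bonds of a new five-membered ring, and N6-O2 stands in that ring too. The step drawn here, read from left to right, is a 1,3-dipolar cycloaddition of a nitrile oxide to a nitrile. Partner A is `[O-:2][N+:6]#[C:9]C(F)(F)F`, which bears O2, N6 and C9, and partner B is `[N:1]#[C:8]c1ncco1`, which bears N1 and C8. The trifluoromethyl group sits on C9, the reacting carbon of partner A, and the oxazole ring sits on C8, the reacting carbon of partner B. O2 carries a formal negative charge and N6 a formal positive one. How far apart do the atoms of each new bond stand at the transition state? Does the ring close in a single passage or through an intermediate?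

The optimised saddle point, which has a single imaginary frequency of 439i cm-1, places the reacting atoms at 1.95 Å for C9-N1 and 2.45 Å for O2-C8 at the transition state. Bond orders are Wiberg bond orders in the IAO basis and charges are IAO charges, at B3LYP-D3(BJ)/def2-SVP. How much of each new bond exists at this point? The calculation finds a C9-N1 bond order of 0.36 at the transition state and an O2-C8 bond order of 0.16. Measured against the whole path, C9-N1 stands at 29% of its change in bond order, and O2-C8 stands at 14% of its change in bond order. The bonds inherited from the two partners show an N6-O2 bond order of 1.42, a C9-N6 bond order of 2.07 and an N1-C8 bond order of 2.58. Which atoms carry the motion across the saddle point? In that motion, C9-N1 makes up 74% of the stretching of the two forming bonds in the imaginary mode, and O2-C8 makes up 26% of the stretching of the two forming bonds in the imaginary mode. Along the path O2-C8 lags behind C9-N1. Even so, the path runs in one stage, and the transition state is early.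

The energies come next. Barriers are counted from the separated molecules; unless something else is named they are given in electronic energy, in the gas phase, at PBE0-D3(BJ)/def2-TZVP//B3LYP-D3(BJ)/def2-SVP. Which pairing of frontier orbitals lies closer? Here, the gap from the HOMO of partner B to the LUMO of partner A at B3LYP-D3(BJ)/def2-SVP, 6.7 eV, is larger than the gap from the HOMO of partner A to the LUMO of partner B at B3LYP-D3(BJ)/def2-SVP, 6.3 eV. What does it cost to bring the two molecules into this shape, and what do they return once they interact? In the computed balance, the 19.9 kcal/mol of electronic energy to distort partner A, the 1.7 kcal/mol of electronic energy to distort partner B and the electronic interaction energy of -10.6 kcal/mol between them add up to the barrier of 11.0 kcal/mol in electronic energy above the separated molecules at B3LYP-D3(BJ)/def2-SVP in the gas phase. How high is the step at the reference level of this text? The climb comes out as a barrier of 12.7 kcal/mol in electronic energy above the separated molecules at PBE0-D3(BJ)/def2-TZVP//B3LYP-D3(BJ)/def2-SVP in the gas phase. Where does the step end? Beyond the saddle point lies the product, with a reaction energy in electronic energy between the separate, relaxed molecules of the two sides at PBE0-D3(BJ)/def2-TZVP//B3LYP-D3(BJ)/def2-SVP in the gas phase that comes to -65.1 kcal/mol.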